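`CS[C@H]1C[C@@:4]2(C)[N:8]=[N:2][C@@H:3]1[N:5]=[N:9]2>>CS[C@H]1C[C:4](C)=[N:8][N:2]=[CH:3]1.[N:5]#[N:9]`

`C[C@@:4]12CC[C@@H:3]([N:2]=[N:8]1)[N:5]=[N:9]2>>C[C:4]1=[N:8][N:2]=[CH:3]CC1.[N:5]#[N:9]`

The two reactions drawn here belong to one class: read from left to right, each is a retro-Diels-Alder loss of dinitrogen from the bridged adduct of an azine and an alkene or allene.

The two structures differ at one position: the ring carbon bonded to C3 carries a methylthio group in the methylthio member and a hydrogen atom in the hydrogen member. Each reactant is a bridged bicycle with C3 and C4 as its bridgehead carbons. Three bridges of two atoms link these bridgeheads: N2 and N8, N5 and N9, and a pair of carbons. Each nitrogen pair is joined by a double bond. C4 also bears a methyl group, and C3 a hydrogen atom. In the carbon bridge, a methylene carbon is bonded to C4, and its neighbour, bonded to C3, is the varied position. In both members, C4-N9 and N5-C3 break, and N9-N5 rises to a triple bond. C4-N8 and C3-N2 each rise to a double bond, while N2-N8 drops to a single bond. The methylthio group thus stands on a carbon next to the reacting atom C3, and that carbon neither gains nor loses a bond. Each member gives dinitrogen and a monocyclic product. The ring of that product has six atoms. It runs through C4, N8, N2 and C3 and closes through the carbon bridge.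

Both levels use one set of geometries, optimised at B3LYP-D3(BJ)/def2-SVP; the barriers are given in electronic energy, in the gas phase; at 1.0 kcal/mol or less a gap counts as too close to call; both members' barriers are counted from the reactant at its lowest located minimum.

At B3LYP-D3(BJ)/def2-SVP, the methylthio member has a barrier of 8.3 kcal/mol and the hydrogen member one of 9.8 kcal/mol; between the two lies a gap of 1.5 kcal/mol, the methylthio member being the lower.

At ωB97M-V/def2-TZVP one finds a barrier of 11.2 kcal/mol for the methylthio member and of 12.9 kcal/mol for the hydrogen member: the methylthio member has the lower barrier, by 1.7 kcal/mol.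

The change from B3LYP-D3(BJ)/def2-SVP to ωB97M-V/def2-TZVP moves the methylthio member's barrier by +2.9 kcal/mol and the hydrogen member's by +3.1 kcal/mol; the gap, the hydrogen member's barrier less the methylthio member's, goes from +1.5 kcal/mol to +1.7 kcal/mol: a move of 0.2 kcal/mol.

Taking the counted pairs of the class together, 416 pairs of 385 reactions, the sizes of the moves have these medians: 3.4 kcal/mol for a barrier, 0.2 kcal/mol for a gap; for eight of ten gaps the move is 0.4 kcal/mol or less; where the gap is called at B3LYP-D3(BJ)/def2-SVP, in 71 pairs, the order holds at ωB97M-V/def2-TZVP in 56, turns in none and is too close to call in 15; this pair is one of those counted.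

Where a further pair of the class comes in, what the gap is at B3LYP-D3(BJ)/def2-SVP serves as the estimate at ωB97M-V/def2-TZVP, and eight of ten stay within 0.4 kcal/mol of that; a single barrier is another matter: its median move, 3.4 kcal/mol, is at least twice the gap's, 0.2 kcal/mol; how true either level is lies outside these numbers.

Here the gap moves by 0.2 kcal/mol, which is within the allowance of 0.4 kcal/mol; the methylthio member has the lower barrier at B3LYP-D3(BJ)/def2-SVP and at ωB97M-V/def2-TZVP alike: the order holds.

How often such an estimate holds was counted on some computed cases of the class; for further cases it may hold less often.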